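`c1cc(ccc1CS[C:4]([N:7]1[CH2:1][CH2:6][N:5]([CH2:3][CH2:2]1)S(=O)(CC)=O)=[S:8])[N+](=O)[O-]`

We start at the whiteboard with the ring of C3, C2, N7, C1, C6 and N5, the part that moves, and we draw it with all its groups attached: `c1cc(ccc1CS[C:4]([N:7]1[CH2:1][CH2:6][N:5]([CH2:3][CH2:2]1)S(=O)(CC)=O)=[S:8])[N+](=O)[O-]`

N7 carries the thiocarbonyl carbon C4, which holds S8 and a sulfur bearing the nitrobenzyl group, while N5 carries the ethylsulfonyl group. What happens here is a piperazine ring moving out of its chair. We keep our eyes on the ring atoms and take our numbers from a single source. Energies and structures were computed with OrbMol v2, a neural network potential.

The forecaster took the ring for a cyclohexane altered at both nitrogens and expected a similar path from chair to twist-boat. N7 was thought to share its lone pair strongly with the carbon-sulfur double bond and stay almost planar, which flattened that end of the ring, started the chair toward the torsion it needed and promised to lower the barrier a little. The contacts of S8 and the thioether sulfur with C2 and C1 looked likely to change only modestly, some easing and others worsening. N5, under its ethylsulfonyl group, seemed flattened and easily inverted, able to adapt at little cost while that group stayed pseudo-equatorial in the twist form. The nitrobenzyl thioether, far from the ring, was cast as a spectator apart from small dispersion effects. Carbon-nitrogen bonds, shorter than carbon-carbon bonds, were taken to tighten the eclipsing in the transition region and cancel the gain from flattening. The forecaster therefore settled on a barrier just above that of cyclohexane and a twist-boat lying above the chair, eased a little by the flattened nitrogens.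

Now we turn to the calculation and ask where the ring goes. The ring begins as a chair and ends as a twist-boat. The ring's puckering amplitude moves from 0.58 Å through 0.59 Å at the top to 0.74 Å. The potential imitates ωB97M-V with def2-TZVPD. At the top the total of the bond angles around N5 comes to 360°; it is about 355° in the chair and about 360° in the twist-boat. At the top the departure from flat about N7-C4 comes to about 20°. Gas-phase electronic energy is meant, measured from the first minimum, unless noted. The ring faces a 6.6 kcal/mol barrier in electronic energy. The path was followed from one initial conformer. On the barrier in electronic energy the forecaster offered 10.5 kcal/mol, which is 3.9 kcal/mol too high. The second minimum sits 2.4 kcal/mol above the first in electronic energy. The guess of 5.0 kcal/mol for end minus start in electronic energy proved 2.6 kcal/mol too high. The board also carries a return barrier of 4.2 kcal/mol in electronic energy. We then write down 6.8 kcal/mol as the free energy of activation at 298 K (low modes treated after Grimme). In free energy at 298 K the end lies at 2.5 kcal/mol against the start. This is the first leg of a ring inversion; the way on to the other chair was not computed.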